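I begin with the forecaster's first thought on these structures: `C(=O)(c1ccc2ncccc2c1)Oc1ccc(cc1)/C=C/[C@@](C)(CCC=C(C)C)[CH:7]=[CH2:8].c1cc([C:5]#[N+:3][O-:6])ccc1F>>c1cc(cc2c1nccc2)C(Oc1ccc(/C=C/[C@@](C)(CCC=C(C)C)[C@@H:7]2[CH2:8][C:5](c3ccc(cc3)F)=[N:3][O:6]2)cc1)=O`. In kind, the step is a cycloaddition of a nitrile oxide to a terminal alkene. The forecaster was shown the structures, the bonds that change, the method and what was asked, and no number. The forecaster reasoned that the addition to the vinyl group would be a single concerted event.

I read the drawing for myself. C5 carries the fluorophenyl ring and is bonded to N3. N3 is bonded to O6. C8 is the terminal methylene. C7 is the other vinyl carbon, and it is bonded to a quaternary carbon. That carbon bears a methyl group and two unsaturated chains. In the product, C8-C5 and C7-O6 are new bonds, C8-C7 has dropped to a single bond, and C5-N3 has dropped from a triple to a double bond. The product holds a five-membered ring.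

Back to the forecast. The forecaster thought that the quaternary carbon would hinder the approach of oxygen to C7. It reasoned that this would keep C7-O6 long at the saddle point. The forecaster argued that oxygen bonding would generally develop behind carbon-carbon overlap in these additions. It reasoned that the nitrile oxide must bend at carbon, and that the terminal overlap would develop ahead of the oxygen bond. The forecaster concluded that both new bonds would be partial at the transition state, with C7-O6 the longer of the two.

The height came next for the forecaster. The forecaster judged that the alkene would gain little from frontier orbital help. It argued that nitrile oxides are reactive dipoles and that ring formation releases much energy. It thought that both facts should favour an early transition state. The forecaster pictured contact between the fluorophenyl ring and the ester part of the substrate before reaction. It reasoned that some of this contact would be lost at the reacting geometry, and that this would raise the barrier. It expected further cost from bending the nitrile oxide and from the approach of oxygen to C7. The forecaster concluded with one figure for the barrier and one length for each new bond.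

Now I turn to the calculation. The origin of both energies and geometries is OrbMol v2, a neural network potential. The potential approximates ωB97M-V with def2-TZVPD. Energies and geometries both include a correction from a small network taught on similar steps at the potential's target DFT level. Gas-phase electronic energy is meant, counted from the complex of both partners.

I write down the whole step before anything else. The step as drawn has a reaction energy of -44.0 kcal/mol, from one end of the path to the other.

Now the height. This step carries a 19.2 kcal/mol barrier. The blind guess of 15.0 kcal/mol for the barrier came out 4.2 kcal/mol too low. The start is one located arrangement of the partners, in one conformer, which need not be the lowest.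

I move on to the bonds themselves. GFN2-xTB gave both the charges and the Wiberg bond orders. I ask about the two new bonds, and the saddle point shows a C8-C5 bond order of 0.26 in the transition structure and a C7-O6 bond order of 0.17. Three other bonds belong here: a C8-C7 bond order of 1.69, a C5-N3 bond order of 2.06 and an N3-O6 bond order of 1.37.

I fix the product side next. There I note a C8-C5 separation of 1.51 Å at the product end of the path and C7-O6 measuring 1.45 Å at the product end.

Now the distances at the transition state, one at a time. The carbon-carbon contact comes with C8-C5 at 2.16 Å at the saddle point. The forecast of 2.22 Å for C8-C5 proved 0.06 Å too long. For the carbon-oxygen contact I write down C7-O6 measuring 2.34 Å at the saddle point. The forecast of 2.48 Å for C7-O6 turned out 0.14 Å too long.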